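`c1ccc([C:2]#[N+:1][CH2-:8])cc1.COCC[C:3]#[CH:4]>>COCC[C:3]1=[CH:4][CH2:8][N:1]=[C:2]1c1ccccc1`

`c1ccc([C:2]#[N+:1][CH2-:8])cc1.FC(F)(F)C[C:3]#[CH:4]>>FC(F)(F)C[C:3]1=[CH:4][CH2:8][N:1]=[C:2]1c1ccccc1`

Each of the two reactions drawn here, read from left to right, is a 1,3-dipolar cycloaddition of a nitrile ylide to an alkyne.

One swap separates the two drawings: the methoxymethyl member carries a methoxymethyl group where the trifluoromethyl member carries a trifluoromethyl group. Everything else on the page is common to both, so I can go through it once. The ylide is the same molecule in each reaction: a phenyl ring on C2, C2 triple-bonded to N1, and N1 bonded to the methylene end, C8. Formal charges as drawn are plus on N1 and minus on C8. Its partner is a terminal alkyne with C3 triple-bonded to C4. C4 carries the hydrogen and C3 carries the side chain. Note where the swap sits: the side chain starts with a methylene on C3, and that methylene holds the changed group. So the group stands on neither C3 nor C4; one carbon lies between it and C3. Two bonds form in both members, C2-C3 and C8-C4, and nothing is drawn as breaking. C3-C4 is triple in the alkyne and double in the product, and the ylide's carbon-nitrogen triple bond is also drawn double in the product. Each product is a neutral five-membered ring made of C2, C3, C4, C8 and N1, with double bonds N1 to C2 and C3 to C4, and with C8 as the ring methylene. The phenyl ring stays on C2, and the side chain stays on C3 with its group.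

Both levels use one set of geometries, optimised at B3LYP-D3(BJ)/def2-SVP; at 1.0 kcal/mol or less a gap counts as too close to call; both members' barriers are counted from the separated molecules; all barriers here are electronic energies in the gas phase.

At B3LYP-D3(BJ)/def2-SVP the barrier is 5.4 kcal/mol for the methoxymethyl member and 4.2 kcal/mol for the trifluoromethyl member, a gap of 1.2 kcal/mol with the trifluoromethyl member as the lower.

The methoxymethyl member comes to a barrier of 7.2 kcal/mol at B3LYP-D3(BJ)/def2-TZVP, the trifluoromethyl member to one of 5.6 kcal/mol; between the two lies a gap of 1.6 kcal/mol, the trifluoromethyl member being the lower.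

Going from B3LYP-D3(BJ)/def2-SVP to B3LYP-D3(BJ)/def2-TZVP, the barrier of the methoxymethyl member moves by +1.8 kcal/mol, that of the trifluoromethyl member by +1.4 kcal/mol; the trifluoromethyl member's barrier less the methoxymethyl member's makes a gap of -1.2 kcal/mol before the change and of -1.6 kcal/mol after, a move of 0.4 kcal/mol.

For the 136 pairs counted in this class, which 153 reactions make up, a single barrier moves by a median of 1.6 kcal/mol, the gap of a pair by a median of 0.3 kcal/mol, signs left aside; eight of ten gaps stay within 0.6 kcal/mol; the order that is called at B3LYP-D3(BJ)/def2-SVP, in 99 pairs, stands at B3LYP-D3(BJ)/def2-TZVP in 87, is turned round in none and is too close to call in 12; the count takes in this pair too.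

If a further pair of this class is in question, the gap at B3LYP-D3(BJ)/def2-TZVP is estimated as the gap at B3LYP-D3(BJ)/def2-SVP, plus or minus 0.6 kcal/mol in eight cases of ten; a single barrier is another matter: its median move, 1.6 kcal/mol, is at least twice the gap's, 0.3 kcal/mol; the 0.6 kcal/mol comes from the spread of the gaps' moves and says nothing of the error of either level.

For this pair the gap's move is 0.4 kcal/mol: within the 0.6 kcal/mol that covers eight cases of ten; the order of the two holds, with the trifluoromethyl member the lower at B3LYP-D3(BJ)/def2-SVP as at B3LYP-D3(BJ)/def2-TZVP.

How often such an estimate holds was counted on some computed cases of the class; for further cases it may hold less often.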